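`COC(=O)[c:6]1[n:3][n:8][cH:11][n:5][n:1]1.c1csc([C:7]#[CH:2])c1`

Bonds to make: C6-C2 and C11-C7, both between the two molecules of `COC(=O)[c:6]1[n:3][n:8][cH:11][n:5][n:1]1.c1csc([C:7]#[CH:2])c1>>COC(=O)[C@@:6]12[N:3]=[N:8][C@@H:11]([N:5]=[N:1]1)[C:7](c1cccs1)=[CH:2]2`. As drawn, from left to right, this step is a Diels-Alder reaction of an azine with an alkyne. The azine is `COC(=O)[c:6]1[n:3][n:8][cH:11][n:5][n:1]1`, a ring of six atoms running C6, N3, N8, C11, N5, N1, so four nitrogens and two carbons, with the two carbons opposite each other. C6 carries the methyl ester group and C11 carries a hydrogen. The alkyne is `[CH:2]#[C:7]c1cccs1`, with C2-C7 as its triple bond: C7 is attached to a thiophene ring through the ring carbon next to sulfur, and C2 is the terminal carbon with its hydrogen. Pairing to keep straight: C6, the ester carbon, bonds to the terminal carbon C2, and C11, the carbon with the hydrogen, bonds to C7, the carbon with the thiophene. Bonds to break: none as drawn, since the azine ring stays linked through all six of its atoms. Its bonds change character instead. C6-N1, C6-N3, N5-C11 and N8-C11 each drops to a single bond. N1-N5 and N3-N8 each rises to a double bond. C2-C7 goes from a triple bond to a double bond. New in the product is a bicyclic cage: C6 and C11 are bridgeheads, linked by three two-atom bridges, N3-N8, N1-N5 and C2-C7. C6 now bears the ester group, N1, N3 and C2; C11 bears its hydrogen, N5, N8 and C7. Harmonic frequencies, geometries and energies all come from B3LYP-D3(BJ)/def2-SVP; ideal gases, 1 atm each, 298.15 K; both barriers are heights above the separated molecules; throughout this class two molecules meet at the saddle point. A Gibbs free energy of activation adds to the electronic barrier the changes in zero-point energy, thermal enthalpy and, times minus the temperature, entropy. In electronic energy the barrier is 9.9 kcal/mol, in free energy 23.5 kcal/mol: this step's correction comes to +13.6 kcal/mol. By itself the entropy term is +13.5 kcal/mol: two molecules that moved freely are one unit at the saddle point, and that motion is now vibration. With 182 of the class's steps counted the median correction is +14.5 kcal/mol; four in five range from +12.5 kcal/mol to +16.4 kcal/mol; the step told here lies inside that range. With only the electronic barrier of a further step in hand: add 14.5 kcal/mol, keep 2.0 kcal/mol as margin; at least four of five counted steps lay inside. Tried on this step: 9.9 kcal/mol and 14.5 kcal/mol add up to 24.4 kcal/mol; the calculation gives 23.5 kcal/mol: 0.9 kcal/mol off, inside the margin.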